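`C[c:5]1[n:4][cH:2][nH:9][cH:3]1`

Question: what does replacing the hydrogen on C2 by a hydroxy group do to the barrier of this ring contraction, and what does each transition state look like?

Start from the drawn structures. The hydrogen member is `C[c:5]1[n:4][cH:2][nH:9][cH:3]1`, a five-membered ring with two nitrogen atoms, a methyl group on C5 and a hydrogen on N9. It goes to `[H]/[N:9]=[CH:3]/[C@:5]1(C)[N:4]=[CH:2]1`. The hydroxy member, `C[c:5]1[n:4][c:2](O)[nH:9][cH:3]1`, goes to `[H]/[N:9]=[CH:3]/[C@@:5]1(C)[N:4]=[C:2]1O`. In both, C5-C2 forms and N9-C2 breaks, and a three-membered ring of C5, C2 and N4 results, with C3 and N9 left as an arm outside it. The reacting atoms form a ring of four atoms at the transition state. The varied group sits directly on C2, the one atom that takes part in both the new bond and the broken bond. The methyl group on C5 stays as it is in both members.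

The forecaster pictured C2 as a migrating atom that would be partly bonded to both N9 and C5 on the way. It reasoned that the electron pair of the breaking bond would stay with N9, so that C2 should become short of electrons during the shift. A lone pair of the hydroxy oxygen was expected to feed into C2 at that point. The forecaster thought that the hydroxy group would also stabilise the reactant, but it judged that the help at the bridged point should outweigh this. Both barriers were expected to be very high, and the forecaster held that the gap between them would be noticeable without being dramatic.

For the energies, what follows is electronic energy at ωB97M-V/def2-TZVP on geometries from B3LYP-D3(BJ)/def2-SVP in the gas phase wherever nothing else is named, with each barrier counted from the minimum at the reactant end of the path. The calculation gives the effect of the change directly: the barrier in electronic energy above the minimum at the reactant end of the path at ωB97M-V/def2-TZVP//B3LYP-D3(BJ)/def2-SVP in the gas phase of the hydroxy member lies 3.8 kcal/mol below that of the hydrogen member. On the direction of the effect: the blind forecast that the hydroxy member would have the lower barrier holds: the barrier in electronic energy above the minimum at the reactant end of the path at ωB97M-V/def2-TZVP//B3LYP-D3(BJ)/def2-SVP in the gas phase for the hydroxy member, 104.3 kcal/mol, is lower than that for the hydrogen member, 108.1 kcal/mol.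

Now the transition states; bond orders are Wiberg bond orders in the IAO basis and charges are IAO charges, at B3LYP-D3(BJ)/def2-SVP. The broken bond at C2 is the one to ask about at the start. By the calculation, at the transition state of the hydrogen member, C5-C2 is less advanced than N9-C2, and N9-C2 is further along than C5-C2 at the transition state of the hydroxy member. Along the path, the transition state is central in both members. Set side by side, the two members are about the same in the share of its change in bond order that C5-C2 has made, the share of its change in bond order that N9-C2 has made and the charge on C5, all at the transition state.

Next comes the charge on the atom that bears the group: the charge on C2 at the transition state of the hydrogen member, 0.13 e, is more negative than that at the transition state of the hydroxy member, 0.42 e. For the nitrogen that C2 leaves, the calculation finds that the charge on N9 at the transition state of the hydroxy member, -0.44 e, is more positive than that at the transition state of the hydrogen member, -0.47 e.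

As for where the step ends, the reaction energy in electronic energy between the minima at the two ends of the path at ωB97M-V/def2-TZVP//B3LYP-D3(BJ)/def2-SVP in the gas phase for the hydrogen member, 59.4 kcal/mol, is higher than that for the hydroxy member, 58.3 kcal/mol.

On the size of the effect: the blind forecast of 4.0 kcal/mol for the gap by which the hydroxy member would lie below the other, both barriers taken in electronic energy above the minimum at the reactant end of the path at ωB97M-V/def2-TZVP//B3LYP-D3(BJ)/def2-SVP in the gas phase, came out 0.2 kcal/mol too large, which counts as a hit.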